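`CCC[N:2](C)C.CC(=O)[CH2:8][Br:6]`

Let me read the structures. N2 carries a propyl group and two methyl groups. It has no hydrogen, so N2 is a tertiary amine nitrogen. C8 is a methylene carbon. It carries Br6 and sits next to a carbonyl carbon, and that carbonyl carbon also bears a methyl group.

I write the step down as drawn: `CCC[N:2](C)C.CC(=O)[CH2:8][Br:6]>>CCC[N+:2](C)(C)[CH2:8]C(C)=O.[Br-:6]`.

The step drawn here, read from left to right, is a Menshutkin reaction (an amine with an alkyl halide).

Now I compare the two sides. N2-C8 forms. C8-Br6 breaks. N2 ends up with four carbons on it and a positive formal charge. Br6 ends up as bromide. So a neutral pair gives two ions.

What would one expect from these structures? The forecaster reasoned that the carbonyl next to C8 should activate that carbon and that bromide should leave readily. It expected a barrier below that of an unactivated alkyl bromide. The forecaster argued that the two bond changes should be coupled through a single saddle point. It expected neither change to lead, and it expected one continuous stage. The forecaster judged that the saddle point should sit midway between complex and product, since the medium should stabilise the ion pair and the carbonyl should stabilise the transition state.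

Now I turn to the calculation. The level is B3LYP-D3(BJ)/ma-def2-SVP (with p functions on hydrogen) in a conductor-like polarizable continuum model of acetonitrile and the energies are given in electronic energy, unless something else is named; a barrier is counted from the complex of the two partners; the geometries were optimised in that medium too. The bond orders are of Wiberg's kind, in the IAO basis.

I start with N2, C8 and Br6: at 1% of the stretch of the path in which the bonds change the electronic energy at B3LYP-D3(BJ)/ma-def2-SVP (with p functions on hydrogen) in a conductor-like polarizable continuum model of acetonitrile is 2.7 kcal/mol above the complex of the two partners, with N2-C8 at 2.66 Å (bond order 0.05), C8-Br6 at 2.03 Å (0.88).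

Where does the transition state lie? The transition state comes at 38% of the stretch of the path in which the bonds change. The blind forecast that the transition state would be central does not hold: judged by how far the bond changes have come, the transition state is early.

How high is that saddle point? The climb comes out as a barrier of 7.2 kcal/mol in electronic energy above the complex of the two partners at B3LYP-D3(BJ)/ma-def2-SVP (with p functions on hydrogen) in a conductor-like polarizable continuum model of acetonitrile. Beside it stands a barrier of 12.6 kcal/mol in electronic energy above the complex of the two partners at ωB97M-V/def2-TZVP//B3LYP-D3(BJ)/ma-def2-SVP (with p functions on hydrogen) in a conductor-like polarizable continuum model of acetonitrile. On the height, the blind forecast of 12.0 kcal/mol for the barrier in electronic energy above the complex of the two partners at B3LYP-D3(BJ)/ma-def2-SVP (with p functions on hydrogen) in a conductor-like polarizable continuum model of acetonitrile came out 4.8 kcal/mol too high.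

Turning to the sequence of the two bonds, the blind forecast that the two bonds would change together along the path is left without a verdict here. I commit to that and move on.

The forecast that the path would run in one stage holds: the path has a single stage.

I check N2-C8 and C8-Br6 once more: at 74% of the stretch of the path in which the bonds change the electronic energy at B3LYP-D3(BJ)/ma-def2-SVP (with p functions on hydrogen) in a conductor-like polarizable continuum model of acetonitrile is 2.6 kcal/mol below the complex of the two partners, with N2-C8 at 1.88 Å (bond order 0.67), C8-Br6 at 2.70 Å (0.16).

The point at 74% of that stretch is not the path's end: its energy stands 23.5 kcal/mol above the minimum at the product end of the path. The step as a whole has a reaction energy of -26.1 kcal/mol in electronic energy between the minima at the two ends of the path at B3LYP-D3(BJ)/ma-def2-SVP (with p functions on hydrogen) in a conductor-like polarizable continuum model of acetonitrile.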